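The groups on the reacting atoms can be read straight from the drawing: `CS(=O)(=O)[C:1]([CH:3]=[CH2:5])=[CH2:4].O=[N+]([O-])[CH:9]=[CH2:6]>>CS(=O)(=O)[C:1]1=[CH:3][CH2:5][CH2:6][C@@H:9]([N+](=O)[O-])[CH2:4]1`. A methylsulfonyl group sits on C1, an inner carbon of the diene and the neighbour of the methylene end C4, and a nitro group sits on C9. As drawn, from left to right, this step is a Diels-Alder reaction. The molecule on the left, `[CH2:5]=[CH:3][C:1](=[CH2:4])S(C)(=O)=O`, is a butadiene whose four chain carbons run C4, C1, C3, C5, with C3 carrying one hydrogen and C5 forming the other methylene end. Its partner, `[CH2:6]=[CH:9][N+](=O)[O-]`, is nitroethylene, a two-carbon alkene made up of C9 and the methylene carbon C6. The right-hand side is a single molecule, `CS(=O)(=O)[C:1]1=[CH:3][CH2:5][CH2:6][C@@H:9]([N+](=O)[O-])[CH2:4]1`, a six-membered carbon ring with one double bond in it. Two bonds are new on the product side. C5-C6 forms between the two methylene ends C5 and C6. C4-C9 forms between the methylene end next to the sulfonyl-bearing carbon and the nitro-bearing carbon. C1-C4 drops to a single bond. C5-C3 drops to a single bond. C6-C9 drops to a single bond. C3-C1 rises to a double bond, which places the methylsulfonyl group on an alkene carbon of the ring. The nitro-bearing C9 is drawn with a defined configuration. The comparison is of electronic energies in the gas phase; the geometries come from B3LYP-D3(BJ)/def2-SVP and stay the same at both levels; reaction energies are differences between the separate, relaxed molecules of the two sides. This step's reaction energy is -55.0 kcal/mol at B3LYP-D3(BJ)/def2-SVP and -46.9 kcal/mol at B3LYP-D3(BJ)/def2-TZVP; that is a shift of +8.1 kcal/mol. Within the class, over 4,069 counted steps, shifts run from +5.0 kcal/mol to +8.9 kcal/mol in eight cases of ten, with a median of +7.6 kcal/mol; this step, one of those counted, lies inside that span. For a further step of this class, the class's rule gives its reaction energy at B3LYP-D3(BJ)/def2-TZVP as the one at B3LYP-D3(BJ)/def2-SVP plus 7.6 kcal/mol, give or take 2.6 kcal/mol, as far as that span reaches from the median; that margin is on the change of level alone. For this step the rule yields -55.0 kcal/mol plus 7.6 kcal/mol, that is -47.4 kcal/mol, against -46.9 kcal/mol at B3LYP-D3(BJ)/def2-TZVP, a gap of 0.5 kcal/mol, inside the margin.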